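The bonds to make in `N#CC[C:4]#[N+:9][S-:6].C[C:1](C)=[N:7]CC#N>>C[C:1]1(C)[C:4](CC#N)=[N:9][S:6][N:7]1CC#N` are C4-C1 and S6-N7, and no bond has to break outright. As drawn, from left to right, this step is a 1,3-dipolar cycloaddition of a nitrile sulfide to an imine. This way round is one of two ways in which these two partners could add; calculation alone does not settle which way such partners take in an experiment. On the left stands `N#CC[C:4]#[N+:9][S-:6]`, the nitrile sulfide. Its reacting end is a row of three atoms: C4 is triple-bonded to N9, and N9 is bonded to S6, with the positive charge drawn on N9 and the negative charge on S6. C4 also carries a methylene group bearing a cyano group. The partner is `C[C:1](C)=[N:7]CC#N`, the imine. Its C1 is double-bonded to N7 and carries two methyl groups, and N7 carries a methylene group bearing a cyano group of its own. On the right stands `C[C:1]1(C)[C:4](CC#N)=[N:9][S:6][N:7]1CC#N`, one neutral molecule built on a five-membered ring. New bond C4-C1 joins the carbon of the nitrile sulfide to the imine carbon, and new bond S6-N7 joins its sulfur to the imine nitrogen. C4-N9 drops to a double bond, and C1-N7 drops to a single bond. The charges drawn on N9 and S6 are gone. C1 ends up bonded to C4, N7 and both methyl groups, with no hydrogen on it. By reaction energy is meant the difference between the separate, relaxed molecules of the two sides; the two levels differ in how the energy is computed, not in the structures: the geometries are those of B3LYP-D3(BJ)/def2-SVP; the comparison is of electronic energies in the gas phase. From M06-2X/def2-TZVP to ωB97M-V/def2-TZVP this step's reaction energy goes from -37.7 kcal/mol to -42.9 kcal/mol; the shift is -5.2 kcal/mol. Within the class, over 69 counted steps, shifts run from -5.3 kcal/mol to -3.7 kcal/mol in eight cases of ten, with a median of -4.5 kcal/mol; this step, not one of those counted, lies inside that span. For a further step of this class, take 4.5 kcal/mol off the value at M06-2X/def2-TZVP, and the result estimates that step's reaction energy at ωB97M-V/def2-TZVP, give or take 0.8 kcal/mol, as far as that span reaches from the median; the margin tells how well the one level can stand in for the other in this class, not how accurate either is. On this step: -37.7 kcal/mol less 4.5 kcal/mol gives -42.2 kcal/mol; at ωB97M-V/def2-TZVP the calculation gives -42.9 kcal/mol, 0.7 kcal/mol away, inside the margin.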